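What sits at the reacting atoms of `N[C:2](=[O:6])[C:1](N)(N)[C:4](N)=O>>N[C:2]([O:6][C:4](N)=O)=[C:1](N)N`? The reactant is a chain of three carbons. Its middle carbon, C1, bears two amino groups and no hydrogen, and its two neighbours, C2 and C4, are both amide carbons. C2 bears an amino group and the doubly bonded oxygen O6; C4 bears an amino group and a doubly bonded oxygen that carries no label.

The steps of one class all share one pattern of changing bonds between the same elements; in this step a carbon-oxygen bond forms, a carbon-carbon bond breaks, a carbon-carbon single bond becomes a double bond and a carbon-oxygen double bond becomes a single bond; the members are steps that start from one molecule, taken from two public data sets and computed anew. The class takes in which changing bonds share an atom and leaves out all else in a structure; in size the members go up to 10 non-hydrogen atoms.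

Which bonds change in this molecule, and between which atoms? C4-O6 forms: the oxygen of the amide group on C2 becomes bonded to the carbon of the other amide group. C1-C4 breaks, and that second amide carbon is no longer attached to the middle carbon. C1-C2 rises to a double bond. C2-O6 drops to a single bond. At the saddle point the reacting atoms C1, C2, O6 and C4 form a ring of four atoms.

What is new in the product? In `N[C:4](=O)[O:6][C:2](N)=[C:1](N)N`, O6 stands as the single oxygen between C2 and C4. C4 now bears O6, its amino group and the one carbonyl oxygen left in the molecule, and the doubly bonded pair C1 and C2 carries three amino groups, two on C1 and one on C2.

The two barriers are taken from the minimum at the reactant end of the path; one level serves throughout, B3LYP-D3(BJ)/def2-SVP, for geometries and harmonic frequencies too; free energies are for an ideal gas at 1 atm, 298.15 K; in this class one molecule passes through the saddle point. Three terms lead from the electronic barrier to the free energy of activation: zero-point energy, thermal enthalpy, and minus the temperature times the entropy, each as a change. The electronic barrier of this step, 66.8 kcal/mol, becomes 64.3 kcal/mol in free energy: the correction amounts to -2.5 kcal/mol. One molecule keeps its translation and nearly all its rotation: the entropy term alone comes to -0.2 kcal/mol. 244 of this class's steps give a median correction of -1.8 kcal/mol; their middle four fifths span -3.2 kcal/mol to -0.4 kcal/mol; the step told here lies inside that range. For a further step of the class: its electronic barrier less 1.8 kcal/mol, margin 1.4 kcal/mol: enough in at least four of five counted steps. On this step the rule predicts 65.0 kcal/mol, the calculation finds 64.3 kcal/mol, 0.7 kcal/mol away, inside the margin.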